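`[CH2:7]=[S+:1][O-:5].C[C:8](C)=[CH:9]C=O`

C8 of the alkene carries two methyl groups, and C9 next to it carries one hydrogen and the group that varies: a formyl group in one member, an oxazol-2-yl ring in the other. The shared partner is `[CH2:7]=[S+:1][O-:5]`, with the methylene carbon C7 and the oxygen O5 both on sulfur S1. The formyl member adds it across `CC(C)=CC=O`, the oxazol-2-yl member across `CC(C)=Cc1ncco1`. As drawn, the formyl reaction is `[CH2:7]=[S+:1][O-:5].C[C:8](C)=[CH:9]C=O>>C[C:8]1(C)[O:5][S:1][CH2:7][C@H:9]1C=O`. C7-C9 and O5-C8 form, while C7-S1 and C9-C8 drop to single bonds. The varied group therefore stands directly on an atom that gains a bond.

From these structures the forecaster expected the alkene to act as the electron donor toward C7. It reasoned that positive character would develop on C8, where the two methyl groups would stabilize it. The forecaster argued that the barrier should depend on how willing the alkene would be to give up density. A formyl group would pull density out of the double bond and should raise the cost of pushing charge toward C8. The oxazol-2-yl ring would withdraw only mildly and should return some density through conjugation, so the alkene would stay a better donor. The forecaster expected the oxazol-2-yl member to have the lower barrier, and it guessed a size for the gap between the two.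

The level is ωB97M-V/def2-TZVP//B3LYP-D3(BJ)/def2-SVP in the gas phase and the energies are given in electronic energy, unless something else is named; a barrier is counted from the separated molecules. The blind forecast that the oxazol-2-yl member would have the lower barrier does not hold: the barrier in electronic energy above the separated molecules at ωB97M-V/def2-TZVP//B3LYP-D3(BJ)/def2-SVP in the gas phase for the formyl member, 16.4 kcal/mol, is lower than that for the oxazol-2-yl member, 18.3 kcal/mol. On the size of the gap, the blind forecast of 2.0 kcal/mol for the gap by which the oxazol-2-yl member would lie below the other, both barriers taken in electronic energy above the separated molecules at ωB97M-V/def2-TZVP//B3LYP-D3(BJ)/def2-SVP in the gas phase, came out 3.9 kcal/mol too large. With the oxazol-2-yl ring on C9 in place of the formyl group, the barrier in electronic energy above the separated molecules at ωB97M-V/def2-TZVP//B3LYP-D3(BJ)/def2-SVP in the gas phase of the oxazol-2-yl member lies 1.9 kcal/mol above that of the formyl member.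

What do the two transition states look like? That of the formyl member is endo and s-trans, with the reacting atoms in a ring of five atoms. That of the oxazol-2-yl member is endo, and its reacting atoms also form a ring of five atoms. The varied group stands on C9. The bond to ask about then is C7-C9, and beside it O5-C8. The bond orders are of Wiberg's kind, in the IAO basis, at B3LYP-D3(BJ)/def2-SVP. C7-C9 and O5-C8 are about equally far along at the transition state of the formyl member. At the transition state of the oxazol-2-yl member, C7-C9 and O5-C8 are about equally far along. The two members are about the same in the mean share of their change in bond order that the two forming bonds have made, the share of its change in bond order that C7-C9 has made, the share of its change in bond order that O5-C8 has made and the synchronicity, all at the transition state. On the position of the saddle point along the path, the transition state is early in both members.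

Where does the step end? Each product holds a ring of five atoms: C8, O5, S1, C7 and C9. The reaction energy in electronic energy between the separate, relaxed molecules of the two sides at ωB97M-V/def2-TZVP//B3LYP-D3(BJ)/def2-SVP in the gas phase for the formyl member, -35.5 kcal/mol, and that for the oxazol-2-yl member, -36.4 kcal/mol, are about the same.

What of the two barriers at the geometry's own level? The barrier in electronic energy above the separated molecules at B3LYP-D3(BJ)/def2-SVP in the gas phase for the formyl member, 7.4 kcal/mol, and that for the oxazol-2-yl member, 8.1 kcal/mol, are about the same.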